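The first thing a forecaster sees is a chain of three nitrogen atoms on an ester group, meeting a terminal double bond at the end of a propyl chain: `COC(=O)[N:6]=[N+:7]=[N-:2].CCC[CH:9]=[CH2:4]>>CCC[C@@H:9]1[N:6](C(=O)OC)[N:7]=[N:2][CH2:4]1`. The step drawn here, read from left to right, is a 1,3-dipolar cycloaddition of an azide to an alkene. In the labels of that drawing, partner A is `COC(=O)[N:6]=[N+:7]=[N-:2]`, which bears N2, N6 and N7, and partner B is `[CH2:4]=[CH:9]CCC`, which bears C4 and C9. N6 carries the ester group and is joined to N7, and N7 is joined to the terminal nitrogen N2. C9 carries the propyl chain and is double-bonded to C4, the methylene end. In the product N6 is joined to C9 and N2 is joined to C4, so two bonds form, N6-C9 and N2-C4. The ring so closed has five atoms: N6, N7, N2, C4 and C9. The product is drawn with C9-C4 and N6-N7 as single bonds and with N7-N2 as a double bond.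

The forecaster reasoned that the ester group would withdraw electron density from the azide. It reasoned that this would lower the unoccupied orbital of the dipole and make the dipole electrophilic. The forecaster expected the alkene to be mildly electron rich, with the larger coefficient of its occupied orbital on C4. The electrophilic terminal nitrogen N2 should then pair with the nucleophilic carbon C4, and N6 should bond to C9. The forecaster expected N6-C9 to trail N2-C4 at the transition state because that bond would be electronically weaker and would suffer from the propyl chain on C9 and the ester group on N6. The forecaster assumed a distance for each of these two bonds, with N6-C9 the longer one. The forecaster argued that the ester group would narrow the frontier gap only somewhat. It argued that joining two molecules would carry an entropic penalty, and that the alkene would bring no activating group. The forecaster inferred a figure for the free-energy barrier from these points. The forecaster judged that the forming bonds would still be long and that the azide would be only partly bent, so the transition state should be early.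

The calculation takes up the geometry next. The saddle point has a single imaginary frequency of 318i cm-1, and the path runs in one stage. At the end that bears the propyl chain, the optimised structure has N6-C9 at 2.21 Å at the transition state. The forecast of 2.35 Å for N6-C9 is 0.14 Å longer than the calculated value and counts as a hit. At the methylene end the same structure has N2-C4 at 2.15 Å. The forecast of 2.15 Å for N2-C4 is exactly the calculated value and counts as a hit. The path ends with N6-C9 at 1.47 Å at the product end of the path and N2-C4 at 1.48 Å. The motion across the saddle point divides between the two new contacts: of the stretching of the two forming bonds in the imaginary mode, N6-C9 makes up 30%.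

How far have the bonds come at this point? Here by bond order is meant the Wiberg bond order in the IAO basis, by charge the IAO charge, at B3LYP-D3(BJ)/def2-SVP. The two forming bonds show an N6-C9 bond order of 0.27 at the transition state and an N2-C4 bond order of 0.36. Inside the partners the calculation has an N6-N7 bond order of 1.35, an N7-N2 bond order of 2.15 and a C9-C4 bond order of 1.56. For the new bonds, N6-C9 has covered 29% of the way to its product bond order, and N2-C4 has covered 36% of the way to its product bond order. The two forming bonds have made 33% of their change in bond order on average. The blind forecast that the transition state would be early holds: the transition state is early.

The frontier orbitals of the separate partners come next. The pair that matters in the computed gaps consists of the HOMO of partner B at -7.0 eV at B3LYP-D3(BJ)/def2-SVP and the LUMO of partner A at -1.5 eV at B3LYP-D3(BJ)/def2-SVP. The gap from the HOMO of partner B to the LUMO of partner A at B3LYP-D3(BJ)/def2-SVP, 5.5 eV, is smaller than the gap from the HOMO of partner A to the LUMO of partner B at B3LYP-D3(BJ)/def2-SVP, 8.6 eV. Electron flow at the saddle point has this form: partner A has taken up 0.14 e of charge at the transition state, and partner B has given up 0.14 e of charge at the transition state.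

The energies remain, and energies are given in free energy (harmonic, 1 M) at ωB97M-V/def2-TZVP//B3LYP-D3(BJ)/def2-SVP in the gas phase and a barrier is counted from the separated molecules, unless something else is named. Reshaping the azide requires 23.5 kcal/mol of electronic energy to distort partner A into its transition-state shape at B3LYP-D3(BJ)/def2-SVP in the gas phase. Reshaping the alkene requires 5.8 kcal/mol of electronic energy to distort partner B into its transition-state shape at B3LYP-D3(BJ)/def2-SVP in the gas phase. Against this cost stands an electronic interaction energy of -16.9 kcal/mol between the two distorted partners at the transition state at B3LYP-D3(BJ)/def2-SVP in the gas phase. The 23.5 kcal/mol of electronic energy to distort partner A, the 5.8 kcal/mol of electronic energy to distort partner B and the electronic interaction energy of -16.9 kcal/mol between them add up to the barrier of 12.4 kcal/mol in electronic energy above the separated molecules at B3LYP-D3(BJ)/def2-SVP in the gas phase. For the whole step the calculation yields a reaction energy of -17.7 kcal/mol in free energy (harmonic, 1 M) between the separate, relaxed molecules of the two sides at ωB97M-V/def2-TZVP//B3LYP-D3(BJ)/def2-SVP in the gas phase. The climb to the saddle point, in free energy, is a barrier that comes to 30.8 kcal/mol in free energy (harmonic, 1 M) above the separated molecules at ωB97M-V/def2-TZVP//B3LYP-D3(BJ)/def2-SVP in the gas phase. The blind forecast of 28.0 kcal/mol for the barrier in free energy (harmonic, 1 M) above the separated molecules at ωB97M-V/def2-TZVP//B3LYP-D3(BJ)/def2-SVP in the gas phase lies 2.8 kcal/mol under the calculated value.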